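`CS[CH:6]=[C:4]=O.CC(C)[CH:2]=[O:9]`

Bonds to make here: C6-C2 and C4-O9, in `CS[CH:6]=[C:4]=O.CC(C)[CH:2]=[O:9]>>CS[C@H:6]1[C:4](=O)[O:9][C@H:2]1C(C)C`. Nothing breaks outright. C6-C4 drops to a single bond, and C2-O9 drops to a single bond.

Left partner: a ketene. C4 carries two double bonds, one to C6 and one to its own oxygen, and C6 carries a hydrogen and the methylthio group. Right partner: an aldehyde. C2 carries a hydrogen, the isopropyl group and the double bond to O9.

Now go atom by atom through the product. C6 keeps its hydrogen and the methylthio group, stays bonded to C4 and takes on C2. C2 keeps its hydrogen and the isopropyl group, stays bonded to O9 and takes on C6. C4 keeps the double bond to its own oxygen and takes on O9. Each of the four labelled atoms gains exactly one new bonding partner, and no hydrogen moves.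

Walking round the product gives C6, C4, O9, C2 and back to C6, so a four-membered ring closes, with three carbons and one oxygen. C4 bears two oxygens, the carbonyl oxygen outside the ring and O9 inside it, so the product is a cyclic ester, a beta-lactone. The aldehyde oxygen ends up in the ring; the ketene oxygen stays outside it. Double bonds as drawn: three on the left, one on the right, and that one is the carbonyl at C4. The methylthio group and the isopropyl group end up on neighbouring ring carbons, C6 and C2, and both of these carbons are stereocentres as drawn. Neither partner has a stereocentre.

How high is the pass on the way to this ring?

No structure was relaxed in a solvent: each number there rests on single points at the gas-phase geometries and is set against the gas phase; energies are electronic, at B3LYP-D3(BJ)/def2-SVP, the barrier counted from the complex of the two partners; 0.5 kcal/mol or less counts as about the same. The calculation gives a barrier of 22.2 kcal/mol in the gas phase for this step. Acetonitrile lowers the barrier by 1.1 kcal/mol in the conductor-like model and lowers it by 1.5 kcal/mol in SMD. Toluene lowers the barrier by 0.5 kcal/mol in the conductor-like model and lowers it by 0.6 kcal/mol in SMD: the first counts as about the same as in the gas phase. Acetonitrile leaves the barrier 0.6 kcal/mol below where toluene leaves it, both in the conductor-like model. Charges are IAO charges. The labelled atoms are C6 and C4 of the ketene and C2 and O9 of the aldehyde: C6-C2 and C4-O9 form, C6-C4 drops to a single bond, and C2-O9 drops to a single bond. Signs aside, the labelled atoms bear 0.12 e less charge at the transition state than at the reactant end of the path. Of every 100 steps computed alike whose labelled atoms bear over 0.10 e less charge, signs aside, at the transition state, acetonitrile in the conductor-like model lowers the barrier in 31, leaves it about the same in 38 and raises it in 31: this step is one of the 31 with the lower barrier; in SMD acetonitrile lowers this step's barrier.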